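On both sides of the step the far end of the molecule stays put: a benzene ring with a chlorine, joined through a ring nitrogen to a six-membered ring that carries a benzyl group, a carbonyl and an imine. That whole end is a passenger, and the atoms to watch are the numbered ones.

`[Ni:6]([CH2:3][CH2:4]c1cc(Cl)c(-n2/c(=N\[H])c(Cc3ccccc3)c[nH]c2=O)cc1)(<-[P:5](C(C)(C)C)(C(C)(C)C)C(C)(C)C)[Br:2]>>[NiH:6]<-1(<-[P:5](C(C)(C)C)(C(C)(C)C)C(C)(C)C)([Br:2])<-[CH:4](c2cc(c(-n3c(=O)[nH]cc(Cc4ccccc4)/c3=N/[H])cc2)Cl)=[CH2:3]1`

The step is the loss of a beta hydrogen from a nickel alkyl to the metal. An arrow shows a ligand atom that lends electrons to the metal, and neighbouring carbons with arrows are held side-on as one unit. The geometries and energies were computed with OrbMol v2, a neural network potential.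

First, a read of the two sides. At the start, Ni6 holds a chain through C3, a methylene, and C4 carries H4 and the aryl ring. At the end, C3 and C4 form an alkene on that ring, and Ni6 holds it side-on. What does the metal carry besides this chain? The ligands of Ni6 at the start include tri-tert-butylphosphine and bromide. Which atoms actually change partners? As drawn, Ni6-H4 forms, and C4-H4 breaks. This is one step of the cycle, from a complex treated as formed.

The drawing still leaves a few things open. Does the hydrogen already sit against the metal at the start, or does it have to swing in from the chain? Though it is not drawn, at the start H4 and C4 are already held by Ni6, an agostic contact. Which spin state are we on? All three points were computed with paired spins, as a singlet. Where do the groups sit around Ni6, and does anything reorganise afterwards? On Ni6, C3 lies opposite P5 at the start and the former H4 opposite Br2 at the end, and no rearranged form was computed.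

Time to walk the geometry, point by point, starting with the atoms around the moving hydrogen. C4-H4 is 1.21 Å before the step, and before the step Ni6-C4 measures 2.12 Å. Ni6-H4 runs from 1.61 Å through 1.42 Å in the transition structure to 1.41 Å. The saddle-point length of C4-H4 is left out, as the method fixes it less well. Now the carbon frame and the other groups on the metal. Ni6-C3 moves from 1.89 Å before the step to 2.02 Å at the saddle, while C3-C4 is 1.47 Å before the step, 1.39 Å in the transition structure and 1.36 Å after the step. Ni6-P5 moves from 2.33 Å through 2.25 Å in the transition state to 2.21 Å, and Ni6-Br2 passes from 2.31 Å before the step to 2.37 Å at the transition state and to 2.40 Å after the step. OrbMol v2 approximates ωB97M-V in def2-TZVPD.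

Last come the energies, the part I want for my estimate. The zero is the starting minimum, with gas-phase electronic energy; the electronic energies were corrected by a small network taught on similar steps at ωB97M-V/def2-TZVPD. The path makes a climb of 3.9 kcal/mol to the saddle point. The path was traced from one initial conformer. The end lies at 0.6 kcal/mol against the start, which counts as level. The electronic energies hold no zero-point energy, and a hydrogen moves in this step.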